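The groups on and next to the reacting atoms can be read off the step as drawn, `COC/[C:6](=[N:2]\C)[CH:7]=[C:4](C)[CH3:5]>>COC/[C:6]([NH:2]C)=[CH:7]/[C:4](C)=[CH2:5]`. As drawn, from left to right, this step is a [1,5] sigmatropic shift of hydrogen from a methyl group, cis to the imine carbon and facing the lone pair of nitrogen, to the nitrogen of a 1-azadiene, giving a dienamine. The reactant, `C/[N:2]=[C:6](/[CH:7]=[C:4](C)[CH3:5])COC`, is an imine in which N2 bears a methyl group and C6 bears a methoxymethyl group. C6 is joined through a single bond to C7, a carbon with one hydrogen, and C7 is double-bonded to C4. C4 carries two methyl groups, and C5, the carbon of one of them, holds H5. The reacting atoms form the chain C5, C4, C7, C6, N2, and H5 passes from one end of that chain to the other. The H5-C5 bond breaks and the H5-N2 bond forms. C6-N2 drops to a single bond, C7-C6 rises to a double bond, C4-C7 drops to a single bond and C5-C4 rises to a double bond. The product, `[CH2:5]=[C:4](C)/[CH:7]=[C:6](/COC)[NH:2]C`, is a dienamine in which N2 bears the former H5 and C5 is a methylene end. Geometries from B3LYP-D3(BJ)/def2-SVP; on them electronic energies in the gas phase, barriers from the reactant at its lowest located minimum. This step's barrier reads 22.7 kcal/mol at B3LYP-D3(BJ)/def2-SVP and 27.1 kcal/mol at ωB97M-V/def2-TZVP, a move by +4.4 kcal/mol. Computed alike, 193 steps of its class show a median move of +4.1 kcal/mol; eight of ten of those steps lie between +3.4 kcal/mol and +4.7 kcal/mol: this step lies inside that span. For a next step of this class computed alike, add the class's median to its barrier at B3LYP-D3(BJ)/def2-SVP and allow 0.7 kcal/mol either way for the barrier at ωB97M-V/def2-TZVP: for eight of ten or more of the counted steps the allowance was enough. If nothing is added, this step's barrier at B3LYP-D3(BJ)/def2-SVP is 4.4 kcal/mol off the one at ωB97M-V/def2-TZVP; once the median is added the distance is 0.3 kcal/mol (the sum: 26.8 kcal/mol): within the allowance. This step is itself among the 193 steps counted.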